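`CC(C)(C)/[C:2](=[N:6]\C)[C:9](C)=[N+:7]=[N-:5]`

A tert-butyl group sits on C2, a methyl group on N6 and a second methyl group on C9 in the reaction as drawn, `CC(C)(C)/[C:2](=[N:6]\C)[C:9](C)=[N+:7]=[N-:5]>>CC(C)(C)[c:2]1[n:6](C)[n:5][n:7][c:9]1C`. As drawn, from left to right, this step is a ring closure of an alpha-diazoimine to a 1,2,3-triazole. The reactant is one open-chain molecule in which two functions are joined through C2-C9: an imine, with its double bond between C2 and N6, and a diazo group, which runs from C9 through N7 to the terminal nitrogen N5. As drawn, the diazo group carries a formal positive charge on N7 and a formal negative charge on N5, whereas the imine nitrogen N6 carries no formal charge. Neither C2 nor C9 bears a hydrogen atom, and N5 and N7 bear no substituent on either side of the arrow. The product is also one molecule, a neutral triazole with no formal charge on any atom, and its ring has five members. The new bond is N6-N5, which links the imine nitrogen to the terminal nitrogen of the diazo group and closes that ring. N6 thereby gains N5 as a third neighbour, and N5 gains N6 as a second. No atom leaves the molecule. In the alternating single and double bonds of the ring, N6-C2 and C9-N7 drop to single bonds and C2-C9 rises to a double bond. Both reaction energies are differences between the reactant and the product, each at its lowest located minimum, product side less reactant side; a single level serves throughout, B3LYP-D3(BJ)/def2-SVP in the gas phase, for geometries and harmonic frequencies too; in this class one molecule becomes another; free energies are for ideal gases at 298.15 K, each species at 1 atm. This step has an electronic reaction energy of -31.8 kcal/mol; in free energy it stands at -28.6 kcal/mol: a correction of +3.2 kcal/mol. By itself the entropy term is +1.9 kcal/mol: no molecule is gained or lost, so little free motion is traded for vibration or back; beside the entropy term stands +1.3 kcal/mol of zero-point energy and thermal enthalpy. Whatever the class, over 14,077 computed steps in which one molecule becomes another, the largest with 26 non-hydrogen atoms, the corrections centre on a median of 0.0 kcal/mol, with four in five between -1.7 kcal/mol and +2.8 kcal/mol; so a step of no known class is estimated by its electronic reaction energy unchanged, with 2.8 kcal/mol as the margin. Narrowed to this class (92 counted steps) the median correction is +3.1 kcal/mol and four in five fall between +2.3 kcal/mol and +3.7 kcal/mol; this step lies inside that range. The reaction energy in free energy of a further step of this class is estimated by its electronic reaction energy plus 3.1 kcal/mol, the margin being 0.8 kcal/mol (how far that range reaches from its median); it is the correction's spread that the margin measures: how accurate the reaction energy is at this level is another matter. This step by the coarser rule: -31.8 kcal/mol unchanged, against -28.6 kcal/mol from the calculation, a gap of 3.2 kcal/mol, outside that rule's margin of 2.8 kcal/mol. The class's rule on this step: -31.8 kcal/mol plus 3.1 kcal/mol gives -28.7 kcal/mol, 0.1 kcal/mol from the computed -28.6 kcal/mol, inside the class's margin of 0.8 kcal/mol; of the two the class's rule lands nearer.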